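Notes on this step, for later use. Start with the drawing: `C[C:7](C)=[C:5]=O.COC(=O)OC[CH:3]=[O:2]>>COC(=O)OC[C@H:3]1[C:7](C)(C)[C:5](=O)[O:2]1`. C7 carries two methyl groups and is double-bonded to C5, and C5 also carries a doubly bonded oxygen, so the partner on the left is dimethylketene, with C5 as its central carbon. On the other partner, C3 is an aldehyde carbon: it holds one hydrogen, is double-bonded to O2, and carries a methylene group. That methylene group is tied through an oxygen to a carbonyl carbon capped by a methoxy group, so a methyl carbonate group stands one carbon away from C3. Those carbonate atoms bear no labels, and they read the same on both sides of the arrow.

Now the right-hand side. C3 holds its hydrogen and the methylene arm, and its other two neighbours are C7 and O2. C7 keeps both methyl groups and is bonded to C3 and C5. C5 keeps its doubly bonded oxygen and is bonded to O2. The product as drawn contains a four-membered lactone ring of three carbons and one oxygen. Two bonds form: C7-C3 forms, and C5-O2 forms. C7-C5 drops to a single bond. C3-O2 drops to a single bond. Every atom of both partners ends up in the product, and none of the structures bears a formal charge. All of this belongs to one step with one saddle point, so there is a single barrier to ask about. How high is it, and how far does it differ from one setting to the next?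

Energies are electronic, at B3LYP-D3(BJ)/def2-SVP; the barrier is counted from the complex of the two partners; each number in a solvent rests on single points at the gas-phase geometries and is set against the gas phase; 0.5 kcal/mol or less counts as about the same. The calculation gives a barrier of 27.4 kcal/mol in the gas phase. For acetonitrile, the conductor-like model lowers the barrier by 1.2 kcal/mol; SMD lowers it by 1.5 kcal/mol. For toluene, the conductor-like model lowers the barrier by 0.6 kcal/mol; SMD lowers it by 0.9 kcal/mol. Of the two solvents in the conductor-like model, acetonitrile gives the lower barrier, by 0.6 kcal/mol. By charge is meant the IAO charge. The labelled atoms are C7 and C5 of the ketene and C3 and O2 of the aldehyde: C7-C3 forms, C5-O2 forms, C7-C5 drops to a single bond and C3-O2 drops to a single bond. The labelled atoms bear about as much charge, whatever its sign, at the transition state as at the reactant end of the path. In every 100 steps computed alike whose labelled atoms bear about as much charge, signs aside, at the transition state, acetonitrile in the conductor-like model lowers the barrier in 54, raises it in 13 and leaves it about the same in 33: this step belongs to the 54 with the lower barrier; in SMD acetonitrile lowers this step's barrier.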